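Take the step as drawn, `Fc1cc(F)cc([C:4]#[N+:7][S-:5])c1.C[C:8]#[C:1]Br>>C[c:8]1[s:5][n:7][c:4](-c2cc(F)cc(F)c2)[c:1]1Br`, and ask what sits on the reacting atoms. C4 carries a phenyl ring with fluorine atoms at both meta positions, and a triple bond joins it to N7. N7 bears a formal positive charge, and S5, bonded to it, a formal negative one. On the other molecule, C1 carries a bromine atom, and C8, at the far end of the triple bond, carries a methyl group. The new bonds C4-C1 and S5-C8 form. The drawn product holds a five-membered ring of C8, S5, N7, C4 and C1, and the triple bonds C4-N7 and C1-C8 of the starting molecules both stand in that ring. As drawn, from left to right, this step is a 1,3-dipolar cycloaddition of a nitrile sulfide to an alkyne.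

What has to be known before any barrier can be trusted as a number? Where the structures came from, to begin with. The saddle point and the minima on both sides were optimised at B3LYP-D3(BJ)/def2-SVP, and every other level is a single point on those geometries. What follows is electronic energy at B3LYP-D3(BJ)/def2-SVP in the gas phase wherever nothing else is named, with each barrier counted from the separated molecules. Two questions are open. How far does the barrier differ from level to level? And how far does the reaction energy?

Begin with the differences. Going from B3LYP-D3(BJ)/def2-SVP to B3LYP/6-31G(d)//B3LYP-D3(BJ)/def2-SVP, in electronic energy in the gas phase, raises the barrier, counted from the separated molecules, by 9.4 kcal/mol. Now exchange the basis set alone. Going from B3LYP-D3(BJ)/def2-SVP to B3LYP-D3(BJ)/def2-TZVP//B3LYP-D3(BJ)/def2-SVP, in electronic energy in the gas phase, raises the barrier, counted from the separated molecules, by 1.9 kcal/mol. Next, a different functional on the original basis set. Going from B3LYP-D3(BJ)/def2-SVP to PBE0-D3(BJ)/def2-SVP//B3LYP-D3(BJ)/def2-SVP, in electronic energy in the gas phase, moves the barrier, counted from the separated molecules, by 0.2 kcal/mol, which counts as about the same. The remaining level differs in both functional and basis set. Going from B3LYP-D3(BJ)/def2-SVP to ωB97X-D/def2-TZVP//B3LYP-D3(BJ)/def2-SVP, in electronic energy in the gas phase, raises the barrier, counted from the separated molecules, by 6.4 kcal/mol.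

A shift is a difference and nothing else. How high are the barriers themselves? Keeping the structures of the saddle point and of the minima on both sides as B3LYP-D3(BJ)/def2-SVP gave them, the barrier in electronic energy above the separated molecules in the gas phase is 8.9 kcal/mol at B3LYP-D3(BJ)/def2-SVP, 18.3 kcal/mol at B3LYP/6-31G(d), 10.8 kcal/mol at B3LYP-D3(BJ)/def2-TZVP, 9.1 kcal/mol at PBE0-D3(BJ)/def2-SVP and 15.3 kcal/mol at ωB97X-D/def2-TZVP.

One quantity remains: the energy of the whole step, from the separate molecules to the product. For the level of the geometries, the calculation finds a reaction energy in electronic energy between the separate, relaxed molecules of the two sides at B3LYP-D3(BJ)/def2-SVP in the gas phase that comes to -82.9 kcal/mol. Next comes a reaction energy in electronic energy between the separate, relaxed molecules of the two sides at B3LYP/6-31G(d)//B3LYP-D3(BJ)/def2-SVP in the gas phase that comes to -74.1 kcal/mol. Exchanging the basis set alone gives a reaction energy in electronic energy between the separate, relaxed molecules of the two sides at B3LYP-D3(BJ)/def2-TZVP//B3LYP-D3(BJ)/def2-SVP in the gas phase that comes to -81.2 kcal/mol. The different functional gives a reaction energy in electronic energy between the separate, relaxed molecules of the two sides at PBE0-D3(BJ)/def2-SVP//B3LYP-D3(BJ)/def2-SVP in the gas phase that comes to -92.6 kcal/mol. The remaining level shows a reaction energy in electronic energy between the separate, relaxed molecules of the two sides at ωB97X-D/def2-TZVP//B3LYP-D3(BJ)/def2-SVP in the gas phase that comes to -87.1 kcal/mol.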